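The question is what separates the two orientations in which `O=C=C(F)F` and `C#CCCCC` can join into a four-membered ring, both in barrier and in transition state.

The labelled structures are `O=[C:7]=[C:3](F)F` and `CCCC[C:8]#[CH:5]`. In the fluorinated molecule, C7 carries the oxygen and C3 carries both fluorines, with a double bond between these two carbons. In the other molecule, C8 carries the butyl chain and C5 carries a hydrogen, with a triple bond between them. Two pairings are open: C7 can bond to the unsubstituted carbon C5 while C3 bonds to C8, or C7 can bond to the substituted carbon C8 while C3 bonds to C5.

The unsubstituted carbon to carbonyl carbon path is `O=[C:7]=[C:3](F)F.CCCC[C:8]#[CH:5]>>CCCC[C:8]1=[CH:5][C:7](=O)[C:3]1(F)F`: C7-C5 and C3-C8 form. The substituted carbon to carbonyl carbon path is `O=[C:7]=[C:3](F)F.CCCC[C:8]#[CH:5]>>CCCC[C:8]1=[CH:5][C:3](F)(F)[C:7]1=O`: C7-C8 and C3-C5 form. On each path C3-C7 drops to a single bond, C5-C8 drops to a double bond, and the oxygen stays on C7 as a carbonyl group. In the product of the unsubstituted carbon to carbonyl carbon path, the butyl-bearing C8 is bonded to the difluorinated C3; in the other product it is bonded to C7.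

By bond order is meant the Wiberg bond order in the IAO basis, at B3LYP-D3(BJ)/def2-SVP. Three things are open. How far have the bonds come at each transition state, and which of them has come further? How high is each barrier? Which features set the two transition states apart?

Take the unsubstituted carbon to carbonyl carbon path. The saddle point shows 2.81 Å for C3-C8 and 1.98 Å for C7-C5 at the transition state of the unsubstituted carbon to carbonyl carbon path. C7-C5 is further along than C3-C8 at the transition state of the unsubstituted carbon to carbonyl carbon path. On average the two forming bonds stand at 20% of their change in bond order at the transition state of the unsubstituted carbon to carbonyl carbon path.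

Now the substituted carbon to carbonyl carbon path, with its own pair of bonds. Here the saddle point shows 2.71 Å for C3-C5 and 1.91 Å for C7-C8 at the transition state of the substituted carbon to carbonyl carbon path. At the transition state of the substituted carbon to carbonyl carbon path, C7-C8 is further along than C3-C5. On average the two forming bonds stand at 24% of their change in bond order at the transition state of the substituted carbon to carbonyl carbon path.

With both geometries in hand, the energies come next. The setting, unless another is named: electronic energy, ωB97M-V/def2-TZVP//B3LYP-D3(BJ)/def2-SVP, the gas phase, with a barrier measured from the separated molecules. For the two barriers, going from the unsubstituted carbon to carbonyl carbon path to the substituted carbon to carbonyl carbon path raises the barrier in electronic energy above the separated molecules at ωB97M-V/def2-TZVP//B3LYP-D3(BJ)/def2-SVP in the gas phase by 3.4 kcal/mol, from 4.7 kcal/mol to 8.1 kcal/mol. The unsubstituted carbon to carbonyl carbon path is favoured over the substituted carbon to carbonyl carbon path, of the paths computed. Turning to the products, the reaction energy in electronic energy between the separate, relaxed molecules of the two sides at ωB97M-V/def2-TZVP//B3LYP-D3(BJ)/def2-SVP in the gas phase on the unsubstituted carbon to carbonyl carbon path, -74.3 kcal/mol, and that on the substituted carbon to carbonyl carbon path, -73.6 kcal/mol, are about the same.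

Then the saddle points themselves, one question at a time. Where do they stand on their paths? The transition state is early in both paths. How do the forming bonds compare on average? The mean share of their change in bond order that the two forming bonds have made at the transition state of the unsubstituted carbon to carbonyl carbon path, 20%, and that at the transition state of the substituted carbon to carbonyl carbon path, 24%, are about the same. How evenly do the two forming bonds share the change at each saddle point? The synchronicity at the transition state of the substituted carbon to carbonyl carbon path, 0.45, is larger than that at the transition state of the unsubstituted carbon to carbonyl carbon path, 0.36. Beside the gap stands a second pair of barriers: the barrier in electronic energy above the separated molecules at B3LYP-D3(BJ)/def2-SVP in the gas phase on the substituted carbon to carbonyl carbon path, 4.0 kcal/mol, is higher than that on the unsubstituted carbon to carbonyl carbon path, -0.3 kcal/mol.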